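`C=[C:7](C)[C:4](=[O:6])/[CH:2]=[N:3]/N`

Two bonds have to trade places before anything else can be said: C7-N3 forms and C4-C7 breaks. In `C=[C:7](C)[C:4](=[O:6])/[CH:2]=[N:3]/N` the isopropenyl carbon C7 is attached to the carbonyl carbon C4, which in turn carries O6 and is joined to C2, the carbon doubly bonded to N3. In `C=[C:7](C)[N:3](N)[CH:2]=[C:4]=[O:6]` the same C7 is attached to N3. The drawn structures show what goes along with this: C4-C2 rises to a double bond, and C2-N3 drops to a single bond, so that C2, C4 and O6 end up as a cumulated chain. At the saddle point, four of the five labelled atoms form a ring, and C4-O6, a bond that changes only in its computed order, lies outside it.

What must be known before any height is quoted? The convention, and where the geometries come from. Here the level is B3LYP-D3(BJ)/def2-SVP in the gas phase and the energies are given in electronic energy, unless something else is named; a barrier is counted from the minimum at the reactant end of the path. The saddle point and the minima on both sides of it were optimised there, and every other level is a single point on those structures.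

How high is the saddle point, then, for a carbon group that has to leave C4 and arrive at N3? The optimisation's own level yields a barrier of 78.4 kcal/mol in electronic energy above the minimum at the reactant end of the path at B3LYP-D3(BJ)/def2-SVP in the gas phase. And where does the product end lie? The answer is a reaction energy of 24.2 kcal/mol in electronic energy between the minima at the two ends of the path at B3LYP-D3(BJ)/def2-SVP in the gas phase.

What part of that barrier belongs to the dispersion term? With the term left out, the single points give a barrier of 79.6 kcal/mol in electronic energy above the minimum at the reactant end of the path at B3LYP/def2-SVP//B3LYP-D3(BJ)/def2-SVP in the gas phase. The companion value for the whole step is a reaction energy of 24.7 kcal/mol in electronic energy between the minima at the two ends of the path at B3LYP/def2-SVP//B3LYP-D3(BJ)/def2-SVP in the gas phase. Stated as a shift, at B3LYP-D3(BJ)/def2-SVP, in electronic energy, the D3(BJ) dispersion term lowers the barrier, counted from the minimum at the reactant end of the path, by 1.1 kcal/mol.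

What does the remaining level say about the same structures? Its single points return a barrier of 82.7 kcal/mol in electronic energy above the minimum at the reactant end of the path at M06-2X/def2-TZVP//B3LYP-D3(BJ)/def2-SVP in the gas phase. For the two ends of the path the result is a reaction energy of 20.2 kcal/mol in electronic energy between the minima at the two ends of the path at M06-2X/def2-TZVP//B3LYP-D3(BJ)/def2-SVP in the gas phase. Against the geometry's own level, going from B3LYP-D3(BJ)/def2-SVP to M06-2X/def2-TZVP//B3LYP-D3(BJ)/def2-SVP, in electronic energy in the gas phase, raises the barrier, counted from the minimum at the reactant end of the path, by 4.3 kcal/mol.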